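The groups on and next to the reacting atoms can be read directly from the structures as drawn: `O=[C:5]([N:7]=[N+:6]=[N-:9])[C:8]1(C2CCC2)CC1>>[N:9]#[N:6].O=[C:5]=[N:7][C:8]1(C2CCC2)CC1`. The step drawn here, read from left to right, is a Curtius rearrangement.

The reactant is an acyl azide. Its carbonyl carbon C5 bears the oxygen, the azide nitrogen N7 and the ring carbon C8. The azide chain runs from N7 through N6 to N9, with a formal positive charge on N6 and a formal negative charge on N9. N7 is joined to N6 by a double bond and to C5 by a single bond. C8 is a member of a three-membered ring whose other two members are methylene carbons. C8 also carries a cyclobutyl group, a four-membered ring attached through one of its carbons. With C5, that gives C8 four bonds to carbon and no hydrogen.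

Two bonds break, C8-C5 and N7-N6, and one forms, C8-N7. C8 thus exchanges C5 for N7 as its partner, and it keeps its three other carbon neighbours. C5-N7 rises to a double bond, and N6-N9 rises to a triple bond. The carbon-oxygen double bond at C5 stands on both sides as drawn, and both rings keep their drawn sizes. One product is dinitrogen, `[N:9]#[N:6]`, made of N6 and N9. The other is the isocyanate `O=[C:5]=[N:7][C:8]1(C2CCC2)CC1`, in which C5 now bears two double bonds, to oxygen and to N7, and N7 now bears C8.

Geometries from B3LYP-D3(BJ)/def2-SVP; on them electronic energies in the gas phase, barriers from the reactant at its lowest located minimum. At B3LYP-D3(BJ)/def2-SVP this step's barrier is 39.1 kcal/mol, at B3LYP-D3(BJ)/def2-TZVP 33.3 kcal/mol: a move by -5.8 kcal/mol. Among the 203 steps of its class computed alike the median move is -5.7 kcal/mol; between -6.8 kcal/mol and -5.2 kcal/mol lie eight of ten: this step lies inside that span. For a next step of this class computed alike: add the class's median to the barrier at B3LYP-D3(BJ)/def2-SVP and allow for 1.1 kcal/mol: so near the sum came to the barrier at B3LYP-D3(BJ)/def2-TZVP in eight of ten or more of these steps. This step's own sum, 33.4 kcal/mol, misses its barrier at B3LYP-D3(BJ)/def2-TZVP by 0.1 kcal/mol: within the allowance.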